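`C1[C@@H]2[C@H]3[C@@H:2]([N:4]2[CH3:1])[C@@H:8]13`

The bonds to be made and broken at C1, C2 and C8 are read from the reaction as drawn: `C1[C@@H]2[C@H]3[C@@H:2]([N:4]2[CH3:1])[C@@H:8]13>>C1[C@@H]2[C@@H]([CH:2]=[N+:4]2[CH2-:1])[CH2:8]1`. This step is classed by the bonds that change in it: a carbon-hydrogen bond forms, a carbon-carbon bond breaks, a carbon-hydrogen bond breaks and a carbon-nitrogen single bond becomes a double bond; the other members are steps that start from one molecule, taken from two public data sets and computed anew, that share this pattern. Membership goes by the changing bonds and by which of them share an atom, not by what else the molecule bears; the largest member has 9 non-hydrogen atoms.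

The reactant is a saturated tricyclic tertiary amine whose skeleton consists of N4 and five carbons, with a methyl group, C1, on N4. Its three rings are a four-membered ring containing N4 and C2, a three-membered ring of C2, C8 and an unlabelled methine carbon, and a four-membered carbocycle containing C8 and the one unlabelled methylene carbon. C1 bears three hydrogens, one of them H1. C2 is a methine carbon bonded to N4, to C8 and to the unlabelled methine carbon. C8 bears one hydrogen and is bonded to C2, the same methine carbon and the methylene carbon. In the step, C1-H1 breaks, C8-H1 forms, C2-C8 breaks and N4-C2 rises to a double bond. At the saddle point the reacting atoms C1, H1, C8, C2 and N4 form a ring of five atoms. The product is an azomethine ylide in which the three-membered ring is gone: C1 is a methylene end with a formal negative charge, N4 carries a formal positive charge, C2 bears one hydrogen, and C8 is a methylene carbon.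

B3LYP-D3(BJ)/def2-SVP, gas phase, for energies, geometries and harmonic frequencies alike; in this class one molecule passes through the saddle point, and both barriers count from the minimum at the reactant end of the path. No vibration is ever at rest; what all of them keep at absolute zero is the zero-point energy, and its change enters the barrier. A correction of -4.0 kcal/mol leads from this step's barrier of 65.6 kcal/mol in electronic energy to 61.6 kcal/mol with zero-point energy. 38 steps of the class are counted: their median correction is -5.7 kcal/mol, and four of five run from -6.3 kcal/mol to -3.9 kcal/mol; this step's correction lies inside that range. With only the electronic barrier of a further step in hand: take off 5.7 kcal/mol, keep 1.8 kcal/mol as margin; at least four of five counted steps lay inside. On this step the rule predicts 59.9 kcal/mol, the calculation finds 61.6 kcal/mol, 1.7 kcal/mol away, inside the margin.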